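The drawing comes first: `C[C:8]([CH:9]=[CH2:2])=[CH2:5].CO/[CH:4]=[CH:3]/C#N>>CO[C@@H:4]1[CH2:2][CH:9]=[C:8](C)[CH2:5][C@H:3]1C#N`. On the dienophile, `CO/[CH:4]=[CH:3]/C#N`, both alkene carbons react: C4 carries the methoxy group and C3 carries the cyano group. On the diene, `[CH2:2]=[CH:9][C:8](=[CH2:5])C`, the ends C2 and C5 react, and the inner carbon C8 carries the methyl group. Swap that methyl for chlorine and you have the chloro member, `[CH2:2]=[CH:9][C:8](=[CH2:5])Cl`, with everything else left alone. The change sits on C8, an atom that gains no new bond, right next to C5, which does. Two bonds form in the same step, C2-C4 and C5-C3, and they close a six-membered ring.

From the structures alone, the forecaster reasoned that a methyl group would push up the diene's occupied frontier level and enlarge the coefficient at C5. That should tighten the match with the dienophile and bring the barrier down. Chlorine was thought to give through its lone pair and pull density out of the diene inductively. The forecaster judged that the pull would outweigh the giving, though the lone pair was expected to recover much of the loss. The forecaster thought the dienophile's own methoxy group would mute the difference as well. The forecaster concluded that the methyl member would have the lower barrier, and it guessed a figure for the gap.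

Here the level is ωB97M-V/def2-TZVP//B3LYP-D3(BJ)/def2-SVP in the gas phase, energies are told in electronic energy and a barrier is measured from the separated molecules, save where something else is named. The blind forecast that the methyl member would have the lower barrier does not hold: the barrier in electronic energy above the separated molecules at ωB97M-V/def2-TZVP//B3LYP-D3(BJ)/def2-SVP in the gas phase for the chloro member, 26.2 kcal/mol, is lower than that for the methyl member, 27.8 kcal/mol. On the size of the gap, the blind forecast of 1.2 kcal/mol for the gap by which the methyl member would lie below the other, both barriers taken in electronic energy above the separated molecules at ωB97M-V/def2-TZVP//B3LYP-D3(BJ)/def2-SVP in the gas phase, came out 2.8 kcal/mol too large. From methyl to chloro on C8, the barrier in electronic energy above the separated molecules at ωB97M-V/def2-TZVP//B3LYP-D3(BJ)/def2-SVP in the gas phase of the chloro member lies 1.6 kcal/mol below that of the methyl member. For comparison, the barrier in electronic energy above the separated molecules at B3LYP-D3(BJ)/def2-SVP in the gas phase for the methyl member, 21.0 kcal/mol, and that for the chloro member, 20.2 kcal/mol, are about the same.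

Now to the two transition states, both endo. The charges are IAO charges and the bond orders are of Wiberg's kind, in the IAO basis, at B3LYP-D3(BJ)/def2-SVP. The transition state is early in both members. Start at the end carrying the change, with C5-C3 beside C8. C5-C3 at the transition state of the methyl member, 2.28 Å, is longer than that bond at the transition state of the chloro member, 2.19 Å. The other new bond is C2-C4. C2-C4 at the transition state of the chloro member, 2.28 Å, is longer than that bond at the transition state of the methyl member, 2.15 Å. Read within one diene, C5-C3 at the transition state of the methyl member, 2.28 Å, is longer than C2-C4, 2.15 Å, and for the other diene, C5-C3 at the transition state of the chloro member, 2.19 Å, is shorter than C2-C4, 2.28 Å.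

Two reacting carbons carry a different charge in the two members. The charge on C2 at the transition state of the chloro member, -0.30 e, is more negative than that at the transition state of the methyl member, -0.27 e, and the charge on C3 at the transition state of the chloro member, -0.21 e, is more positive than that at the transition state of the methyl member, -0.24 e. The two members are about the same in the charge on C5 and the charge on C4, all at the transition state.

The step ends in the ring products `CO[C@@H]1CC=C(C)C[C@H]1C#N` and `CO[C@H]1CC=C(Cl)C[C@@H]1C#N`. The reaction energy in electronic energy between the separate, relaxed molecules of the two sides at ωB97M-V/def2-TZVP//B3LYP-D3(BJ)/def2-SVP in the gas phase for the methyl member, -41.5 kcal/mol, and that for the chloro member, -41.8 kcal/mol, are about the same.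

Which distance at the transition state goes along with the barrier in this pair?

In this pair the lower barrier in electronic energy above the separated molecules at ωB97M-V/def2-TZVP//B3LYP-D3(BJ)/def2-SVP in the gas phase goes with the shorter C5-C3 distance at the transition state.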